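Before any number, what is actually drawn? The starting structure, `FC(F)(F)[C:6]1=[C:8](C(F)(F)F)[C@:7]2(c3ccncc3)O[C@H:2]1[CH:9]=[CH:3]2`, is a bicycle with two bridgehead carbons, C2 and C7. C7 carries the pyridine ring and C2 carries a hydrogen. Three bridges span these two atoms: a single oxygen, a two-carbon bridge through C6 and C8, each bearing a trifluoromethyl group, and a two-carbon bridge through C9 and C3, each bearing a hydrogen. Each carbon bridge closes a five-membered ring with the oxygen bridge.

The fork lies in which carbon bridge departs. One path is `FC(F)(F)[C:6]1=[C:8](C(F)(F)F)[C@:7]2(c3ccncc3)O[C@H:2]1[CH:9]=[CH:3]2>>FC(F)(F)[c:6]1[c:8](C(F)(F)F)[c:7](-c2ccncc2)o[cH:2]1.[CH:3]#[CH:9]`. Here C7-C3 and C2-C9 break, and C3 and C9 leave as `C#C`, while the furan `FC(F)(F)c1coc(-c2ccncc2)c1C(F)(F)F` stays behind with both trifluoromethyl groups on it. The rival path is `FC(F)(F)[C:6]1=[C:8](C(F)(F)F)[C@@:7]2(c3ccncc3)O[C@@H:2]1[CH:9]=[CH:3]2>>FC(F)(F)[C:6]#[C:8]C(F)(F)F.c1cc(-[c:7]2o[cH:2][cH:9][cH:3]2)ccn1`. Here C7-C8 and C2-C6 break, and C6 and C8 leave with their trifluoromethyl groups as the alkyne `FC(F)(F)C#CC(F)(F)F`, while the furan `c1coc(-c2ccncc2)c1` stays behind. The reactants drawn for the two paths are mirror images, but either enantiomer can take either path. The oxygen bridge remains in place on both paths, and each path breaks two carbon-carbon bonds at the bridgeheads.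

That leaves several things to be known. How far has each breaking bond come at each saddle point? How high does each saddle point stand above the common reactant? What separates the two saddle points?

Bond changes need a definition: by bond order is meant the Wiberg bond order in the IAO basis, by charge the IAO charge, at B3LYP-D3(BJ)/def2-SVP. Start with the bridge through C3 and C9, where C7-C3 has covered 62% of the way to its product bond order at the transition state of the loss of less substituted bridge path, and C2-C9 has covered 55% of the way to its product bond order. Now the bridge through C6 and C8, where C7-C8 has covered 70% of the way to its product bond order at the transition state of the loss of more substituted bridge path, and C2-C6 has covered 54% of the way to its product bond order.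

Heights come next, and they need a convention: what follows is electronic energy at ωB97M-V/def2-TZVP on geometries from B3LYP-D3(BJ)/def2-SVP in the gas phase wherever nothing else is named, with each barrier counted from the reactant at its lowest located minimum. From the loss of more substituted bridge path to the loss of less substituted bridge path the barrier in electronic energy above the reactant at its lowest located minimum at ωB97M-V/def2-TZVP//B3LYP-D3(BJ)/def2-SVP in the gas phase goes up by 3.8 kcal/mol, from 35.9 kcal/mol to 39.7 kcal/mol. As for the verdict between the two, the loss of more substituted bridge path is favoured over the loss of less substituted bridge path, of the paths computed.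

A sceptic then asks what distinguishes the two saddle points. Where does each one stand along its path? For the departure of C6 and C8, the transition state of the loss of more substituted bridge path is late, and for the departure of C3 and C9, the transition state of the loss of less substituted bridge path is central.

What about the charges? At the bridgeheads, the two paths are about the same in the charge on C7 and the charge on C2, all at the transition state. The departing carbons remain to be checked. The calculation finds -0.20 e on C9 at the transition state of the loss of less substituted bridge path and -0.20 e on C3. On the rival path, the departing carbons carry -0.08 e on C6 at the transition state of the loss of more substituted bridge path and -0.12 e on C8.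

What do the separated products show? The reaction energy in electronic energy between the separate, relaxed molecules of the two sides at ωB97M-V/def2-TZVP//B3LYP-D3(BJ)/def2-SVP in the gas phase on the loss of more substituted bridge path, 23.0 kcal/mol, is higher than that on the loss of less substituted bridge path, 14.9 kcal/mol.

Does the gap between the barriers hang on the energy method? The barrier in electronic energy above the reactant at its lowest located minimum at B3LYP-D3(BJ)/def2-SVP in the gas phase on the loss of more substituted bridge path, 28.8 kcal/mol, is lower than that on the loss of less substituted bridge path, 34.0 kcal/mol.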